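What I look at first in `C[CH:6]=[N+:5]=[N-:7].C[C:2](C1CC1)=[CH2:8]>>C[C@H:6]1[N:5]=[N:7][C@:2](C)(C2CC2)[CH2:8]1` is what hangs on the reacting atoms. C6 carries a methyl group and one hydrogen, and it is joined to N5, which is joined to the end nitrogen N7. On the alkene, C2 carries a methyl group and a cyclopropyl ring, while C8 is a plain methylene end. The cyclopropyl ring therefore sits directly on a reacting carbon, and the drawn product still has it.

To get from the two molecules to the product, two new bonds have to form: C6-C8 and N7-C2. C8-C2 drops to a single bond, and so does C6-N5. The drawn product is a five-membered ring with a nitrogen-nitrogen double bond, and C6 and C2 are both stereocentres in it. As drawn, from left to right, this step is a 1,3-dipolar cycloaddition of a diazo compound to an alkene.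

The saddle point and the minima on both sides were optimised at B3LYP-D3(BJ)/def2-SVP, and at the saddle point the reacting atoms form a ring of five atoms. Each other level is a single point on those structures. What I want to know is simple: how high is the barrier to joining these two molecules, and how far does that number differ from level to level?

Here the level is B3LYP-D3(BJ)/def2-SVP in the gas phase, energies are told in electronic energy and a barrier is measured from the separated molecules, save where something else is named. The level of the optimisation gives an 11.3 kcal/mol barrier in electronic energy above the separated molecules at B3LYP-D3(BJ)/def2-SVP in the gas phase. A single point with a different basis set gives a 13.8 kcal/mol barrier in electronic energy above the separated molecules at B3LYP-D3(BJ)/def2-TZVP//B3LYP-D3(BJ)/def2-SVP in the gas phase. The second single point, with another method on the same structures, gives a 16.7 kcal/mol barrier in electronic energy above the separated molecules at M06-2X/def2-TZVP//B3LYP-D3(BJ)/def2-SVP in the gas phase.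

Now the reaction energies, which compare the product with the starting molecules. The level of the optimisation has a reaction energy that comes to -36.8 kcal/mol in electronic energy between the separate, relaxed molecules of the two sides at B3LYP-D3(BJ)/def2-SVP in the gas phase. The first single point has a reaction energy that comes to -32.0 kcal/mol in electronic energy between the separate, relaxed molecules of the two sides at B3LYP-D3(BJ)/def2-TZVP//B3LYP-D3(BJ)/def2-SVP in the gas phase. The second has a reaction energy that comes to -38.8 kcal/mol in electronic energy between the separate, relaxed molecules of the two sides at M06-2X/def2-TZVP//B3LYP-D3(BJ)/def2-SVP in the gas phase.

Back to the barrier. How far does each single point sit from the level of the structures? Going from B3LYP-D3(BJ)/def2-SVP to B3LYP-D3(BJ)/def2-TZVP//B3LYP-D3(BJ)/def2-SVP, in electronic energy in the gas phase, raises the barrier, counted from the separated molecules, by 2.5 kcal/mol. Then, going from B3LYP-D3(BJ)/def2-SVP to M06-2X/def2-TZVP//B3LYP-D3(BJ)/def2-SVP, in electronic energy in the gas phase, raises the barrier, counted from the separated molecules, by 5.4 kcal/mol.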